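Start with the bonds that have to be made and broken in `C[C:1]#[N+:9][CH-:8][C:3](C#N)=[C:10](C)[CH3:6]>>C/[CH:1]=[N:9]/[CH:8]=[C:3](/C#N)[C:10](C)=[CH2:6]`: H6-C1 forms and H6-C6 breaks. As drawn, from left to right, this step is a [1,6] shift of hydrogen from a methyl group, cis to the dipole on the far carbon of the vinyl group, to the nitrile carbon of a C-vinyl nitrile ylide, giving a 2-azatriene. Can you trace it on the structures? C6 is the carbon of one of the two methyl groups on C10, C1 is the carbon bonded to the positively charged nitrogen N9, and between them runs the chain C10, C3, C8, N9. H6 leaves one end of that chain and arrives at the other. What happens to the bonds in between? Read the product: C6-C10 rises to a double bond, C3-C8 rises to a double bond, C10-C3 drops to a single bond, and C1-N9 drops from a triple to a double bond.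

One set of structures serves the whole case: the saddle point and the minima on both sides were optimised at B3LYP-D3(BJ)/def2-SVP in the gas phase, and every other level you meet today is a single point on those structures. Three questions stand open. How high is the barrier at each level? What is the reaction energy at each? And how far does each barrier stand from the one at the geometry's own level?

One convention for all that comes now: unless the sentence names something else, read every energy as electronic energy at B3LYP-D3(BJ)/def2-SVP in the gas phase and every barrier as measured from the reactant at its lowest located minimum. At the geometry's own level, the calculation has a barrier that comes to 12.1 kcal/mol above the reactant at its lowest located minimum, in electronic energy at B3LYP-D3(BJ)/def2-SVP in the gas phase. What does the next single point bring? You find a barrier that comes to 13.2 kcal/mol above the reactant at its lowest located minimum, in electronic energy at B3LYP-D3(BJ)/def2-TZVP//B3LYP-D3(BJ)/def2-SVP in the gas phase. The one after it gives you a barrier that comes to 11.2 kcal/mol above the reactant at its lowest located minimum, in electronic energy at PBE0-D3(BJ)/def2-TZVP//B3LYP-D3(BJ)/def2-SVP in the gas phase. Take the next name on the board and you have a barrier that comes to 14.0 kcal/mol above the reactant at its lowest located minimum, in electronic energy at ωB97M-V/def2-TZVP//B3LYP-D3(BJ)/def2-SVP in the gas phase. The final single point, with a basis set of its own, carries a barrier that comes to 12.6 kcal/mol above the reactant at its lowest located minimum, in electronic energy at ωB97X-D/6-311+G(d,p)//B3LYP-D3(BJ)/def2-SVP in the gas phase.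

Now the other end of the path. Where does the product lie against the reactant? At the geometry's own level, you find a reaction energy that comes to -21.2 kcal/mol between the reactant and the product, each at its lowest located minimum, in electronic energy at B3LYP-D3(BJ)/def2-SVP in the gas phase. The single points, in the same order, start with a reaction energy that comes to -22.2 kcal/mol between the reactant and the product, each at its lowest located minimum, in electronic energy at B3LYP-D3(BJ)/def2-TZVP//B3LYP-D3(BJ)/def2-SVP in the gas phase. Then comes a reaction energy that comes to -22.1 kcal/mol between the reactant and the product, each at its lowest located minimum, in electronic energy at PBE0-D3(BJ)/def2-TZVP//B3LYP-D3(BJ)/def2-SVP in the gas phase. Next stands a reaction energy that comes to -26.0 kcal/mol between the reactant and the product, each at its lowest located minimum, in electronic energy at ωB97M-V/def2-TZVP//B3LYP-D3(BJ)/def2-SVP in the gas phase. The row closes with a reaction energy that comes to -24.4 kcal/mol between the reactant and the product, each at its lowest located minimum, in electronic energy at ωB97X-D/6-311+G(d,p)//B3LYP-D3(BJ)/def2-SVP in the gas phase.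

Back to the barrier, then, and to the third question: how far does each level stand from the geometry's own? With B3LYP-D3(BJ)/def2-SVP as the reference, PBE0-D3(BJ)/def2-TZVP//B3LYP-D3(BJ)/def2-SVP moves the barrier, counted from the reactant at its lowest located minimum, by no more than 0.9 kcal/mol, in electronic energy in the gas phase: the two values count as about the same. Next, with B3LYP-D3(BJ)/def2-SVP as the reference, ωB97M-V/def2-TZVP//B3LYP-D3(BJ)/def2-SVP gives a barrier, counted from the reactant at its lowest located minimum, that is 1.9 kcal/mol higher, in electronic energy in the gas phase. And for the final level of the three, with B3LYP-D3(BJ)/def2-SVP as the reference, ωB97X-D/6-311+G(d,p)//B3LYP-D3(BJ)/def2-SVP moves the barrier, counted from the reactant at its lowest located minimum, by no more than 0.5 kcal/mol, in electronic energy in the gas phase: the two values count as about the same.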